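`FC(F)(F)[C:4]#[N+:9][O-:8].N#CC/[N:3]=[CH:5]/c1ccccc1`

Which bonds have to be made and broken among C4, N9, O8, N3 and C5? You can read that off the reaction as drawn: `FC(F)(F)[C:4]#[N+:9][O-:8].N#CC/[N:3]=[CH:5]/c1ccccc1>>N#CC[N:3]1[C:4](C(F)(F)F)=[N:9][O:8][C@@H:5]1c1ccccc1`. The step drawn here, read from left to right, is a 1,3-dipolar cycloaddition of a nitrile oxide to an imine.

Take the nitrile oxide. Its reacting part is a chain of three atoms: C4 is triply bonded to N9, N9 carries the formal positive charge, and O8, bonded to N9, carries the formal negative charge. What else sits there? One trifluoromethyl group, on C4.

And the imine? Its double bond joins N3 and C5. N3 bears a cyanomethyl group, that is, a methylene carbon with a cyano group on it. C5 bears one hydrogen and a phenyl ring.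

So what has to change? Two bonds form. C4-N3 is a new bond from the carbon end of the nitrile oxide to the imine nitrogen, and O8-C5 is a new bond from its oxygen end to the imine carbon. Notice how the ends pair up: carbon goes to nitrogen, oxygen goes to carbon. What has to break? As drawn, no bond breaks outright. Two bonds drop in order: C4-N9 drops to a double bond, and N3-C5 drops to a single bond.

What do you have in the product? A new five-membered ring, with N3, C4, N9, O8 and C5 in it and no formal charges. The cyanomethyl group stays on N3, and the trifluoromethyl group stays on C4. C5 is now a stereocentre, drawn with one configuration, and it bears the hydrogen, the phenyl ring, O8 and N3.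

Counted from the separated molecules; in this class two molecules meet at the saddle point; all at B3LYP-D3(BJ)/def2-SVP in the gas phase, the geometries and harmonic frequencies too. Vibrations keep half a quantum each even at absolute zero: the zero-point energy; its change on the way to the saddle point goes into the barrier. The barrier goes from 4.3 kcal/mol in electronic energy to 4.8 kcal/mol with zero-point energy: by +0.5 kcal/mol. In the 57 reactions counted for this class the median correction is +0.8 kcal/mol, four in five from +0.5 kcal/mol to +1.4 kcal/mol. For a further reaction of the class: its electronic barrier plus 0.8 kcal/mol, margin 0.6 kcal/mol: enough in at least four of five counted reactions. This reaction's own sum, 5.1 kcal/mol, misses the computed 4.8 kcal/mol by 0.3 kcal/mol: inside the margin.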